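Let us put the reaction on the board before we say anything about it: `C1(N2C(=C(C(N2C[C@H]1NC(=O)/C(c1nc(sc1)N)=N\OC)(C)C)C(O)=O)[C@]([NH+:3]1CCCC1)([O-:10])OCC(F)(F)F)=O.[c:4]1(cccc[nH:8]1)=[O:1]>>c1(/C(C(=O)N[C@@H]2CN3N(C2=O)C(=C(C3(C)C)C(O)=O)[C@]([N:3]2CCCC2)([OH:10])OCC(F)(F)F)=N/OC)nc(N)sc1.[OH:1][c:4]1[n:8]cccc1`.

We take the forecaster's side of the board to begin with. The forecaster thought at once that separated charges on atoms bonded to the same carbon should be very costly in the gas phase. It reasoned that neutralising those charges should release a great deal of energy.

What happens here is a proton relay through 2-pyridone that turns a zwitterionic tetrahedral adduct into the neutral one.

Let us read the drawing slowly. On the left, one carbon of the substrate carries the trifluoroethoxy group, the negatively charged O10 and the positively charged N3. N3 bears H3 and sits in a five-membered ring. The pyridone has H8 on N8 and O1 on C4. Two bonds form, O10-H8 and H3-O1, and two break, N3-H3 and N8-H8. O1-C4 becomes a single bond.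

What did the forecaster make of the height of this step? The forecaster reasoned that the trifluoroethoxy group and the neighbouring ammonium should weaken the alkoxide somewhat, but it reasoned that the alkoxide should remain a strong base toward the acidic pyridone proton. It expected the reactants to be tightly held, with short contacts at both ends, so that little heavy-atom reorganisation should be needed. It expected an early, low barrier.

And the proton H3? The forecaster reasoned that the alkoxide oxygen should be the most demanding site. It expected H8 to go toward O10 first. That should build up pyridonate character, which should make O1 more basic and should pull H3 along afterward. It expected the ammonium proton to be mainly on N3 in the transition structure, with that bond stretched only modestly. It expected the forming H3-O1 bond to be long, though shortened because the ammonium should be a strong donor.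

Now we turn to the calculation. The energies and structures are those of the neural network potential OrbMol v2. From here on, values are gas-phase electronic energy, measured from the minimum at the start of the path; at the reactant end the molecules lie together as one complex.

How high is the climb? The computation shows a barrier that comes to 4.5 kcal/mol. The blind forecast of 3.0 kcal/mol for the barrier ended up 1.5 kcal/mol too low. Just one starting arrangement and conformer of the partners was followed.

Let us look at the geometry, taking the proton H8 to begin with. In the reactant we have N8-H8 of length 1.05 Å at the reactant end. The saddle point shows 1.15 Å for O10-H8 and 1.42 Å for H3-O1 and 1.13 Å for N3-H3 and 1.34 Å for N8-H8 at the saddle. In the product we read an O10-H8 distance of 1.00 Å at the product end.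

We need one word on bond orders. Wiberg bond orders come from GFN2-xTB. At the transition state we count a bond order of 0.50 for O10-H8 at the transition state and a bond order of 0.37 for N8-H8. The pyridone carbon and its oxygen appear there with a bond order of 1.38 for O1-C4.

Now the oxygen that receives H3. The transition state has a bond order of 0.24 for H3-O1 and an H3-O1 distance of 1.42 Å at the transition state. The guess of 1.50 Å for H3-O1 was 0.08 Å too long. The product has H3-O1 measuring 1.00 Å in the path's last minimum.

That leaves the nitrogen that gives up H3. In the reactant we measure an N3-H3 distance of 1.05 Å at the path's start. The transition state has a bond order of 0.63 for N3-H3 at the saddle point and an N3-H3 distance of 1.13 Å in the transition state. The forecast of 1.12 Å for N3-H3 came out 0.01 Å too short. The potential approximates ωB97M-V/def2-TZVPD. The energy of the saddle point was lowered by three tenths of a kcal/mol, to match DFT on like steps. Electronic energies hold no zero-point energy, while a hydrogen moves in this step.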